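I start with the drawing: `C[N-:2][N+:6]#[C:4]C(F)(F)F.CCO[C:7](C)=[CH2:9]>>CCO[C@@:7]1(C)[C:4](C(F)(F)F)=[N:6][N:2](C)[CH2:9]1`. N2 carries a methyl group and a formal negative charge. N6 carries a formal positive charge and a triple bond to C4. C4 bears the trifluoromethyl group. C7 bears an ethoxy group and a methyl group. Its double bond runs to C9, a methylene end. I commit to the bonds now: C4-C7 forms and N2-C9 forms. C7-C9 drops to a single bond, and C4-N6 drops to a double bond. The product is drawn with a five-membered ring.

As drawn, from left to right, this step is a 1,3-dipolar cycloaddition of a nitrile imine to an alkene.

What would a forecaster make of this from the structures alone? The forecaster reasoned that nitrile imines were reactive dipoles. It thought the trifluoromethyl group would sharpen that further. The forecaster expected a penalty at the quaternary centre forming at C7. For the reaction energy, the forecaster reasoned that two new sigma bonds would replace one carbon-carbon pi bond and a high-energy cumulated pi system. It expected a negative reaction energy.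

Now I need energies. What follows is electronic energy at ωB97M-V/def2-TZVP on geometries from B3LYP-D3(BJ)/def2-SVP in the gas phase, with each barrier counted from the separated molecules, wherever nothing else is named. How high is the saddle point? The calculation finds a 12.4 kcal/mol barrier above the separated molecules, in electronic energy at ωB97M-V/def2-TZVP//B3LYP-D3(BJ)/def2-SVP in the gas phase. For that climb, the blind forecast of 10.0 kcal/mol for the barrier in electronic energy above the separated molecules at ωB97M-V/def2-TZVP//B3LYP-D3(BJ)/def2-SVP in the gas phase lies 2.4 kcal/mol under the calculated value.

Next I ask where the count begins. The separated molecules are one zero. The complex of the two partners is the other. From there I write down a 17.0 kcal/mol barrier above the complex of the two partners, in electronic energy at ωB97M-V/def2-TZVP//B3LYP-D3(BJ)/def2-SVP in the gas phase. I want the distance between the two zeros on the geometry's own footing. Counted from the complex of the two partners the barrier in electronic energy at B3LYP-D3(BJ)/def2-SVP in the gas phase is 7.4 kcal/mol higher than counted from the separated molecules. The depth of the complex is no sharp number here: in a double-zeta basis close partners borrow each other's basis functions, and that lowers both the complex and the transition state by a few kcal/mol against the separated molecules.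

Then I hold the geometries fixed and change only the method. On the geometries optimised at B3LYP-D3(BJ)/def2-SVP, the saddle point's and those of the minima on both sides, the barrier in electronic energy above the separated molecules in the gas phase comes to 6.7 kcal/mol at B3LYP-D3(BJ)/def2-SVP, 13.9 kcal/mol at B3LYP/6-31G(d), 5.3 kcal/mol at B3LYP-D3(BJ)/6-31G(d), 11.3 kcal/mol at ωB97X-D/6-311+G(d,p) and 12.4 kcal/mol at ωB97M-V/def2-TZVP. I take the shifts one at a time. With B3LYP-D3(BJ)/def2-SVP as the reference, B3LYP/6-31G(d)//B3LYP-D3(BJ)/def2-SVP gives a barrier, counted from the separated molecules, that is 7.2 kcal/mol higher, in electronic energy in the gas phase. Next, with B3LYP-D3(BJ)/def2-SVP as the reference, B3LYP-D3(BJ)/6-31G(d)//B3LYP-D3(BJ)/def2-SVP gives a barrier, counted from the separated molecules, that is 1.4 kcal/mol lower, in electronic energy in the gas phase. Then with B3LYP-D3(BJ)/def2-SVP as the reference, ωB97X-D/6-311+G(d,p)//B3LYP-D3(BJ)/def2-SVP gives a barrier, counted from the separated molecules, that is 4.6 kcal/mol higher, in electronic energy in the gas phase.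

That leaves where the step leads. The path ends with a reaction energy that comes to -62.3 kcal/mol between the minima at the two ends of the path, in electronic energy at ωB97M-V/def2-TZVP//B3LYP-D3(BJ)/def2-SVP in the gas phase. I also note a reaction energy that comes to -56.4 kcal/mol between the minima at the two ends of the path, in electronic energy at B3LYP-D3(BJ)/def2-SVP in the gas phase. Separate molecules give a reaction energy that comes to -68.1 kcal/mol between the separate, relaxed molecules of the two sides, in electronic energy at ωB97M-V/def2-TZVP//B3LYP-D3(BJ)/def2-SVP in the gas phase. The blind forecast of -49.0 kcal/mol for the reaction energy in electronic energy between the separate, relaxed molecules of the two sides at ωB97M-V/def2-TZVP//B3LYP-D3(BJ)/def2-SVP in the gas phase lies 19.1 kcal/mol over the calculated value.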